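`O=[C:5]1[CH2:3][C@@:2](C2OCCO2)(C(F)(F)F)[O:8]1`

Bonds to track in this one: C3-C5 and C2-O8, in `O=[C:5]1[CH2:3][C@@:2](C2OCCO2)(C(F)(F)F)[O:8]1>>O=[C:5]=[O:8].FC(F)(F)[C:2](C1OCCO1)=[CH2:3]`.

The step drawn here, read from left to right, is a loss of carbon dioxide from a beta-lactone ([2+2] cycloreversion to an alkene).

The left side is a single molecule, `O=[C:5]1[CH2:3][C@@:2](C2OCCO2)(C(F)(F)F)[O:8]1`, with a four-membered ring. Going round it: C5, C3, C2, O8, back to C5. C5 is the carbonyl carbon, double-bonded to an oxygen outside the ring, and O8 is the ring oxygen. C3 is a methylene carbon with two hydrogens. C2 carries the trifluoromethyl group and a dioxolane ring, attached through the carbon between that ring's two oxygens, and C2 is drawn as a stereocentre. The right side has two molecules. One is carbon dioxide, `O=[C:5]=[O:8]`, made up of C5, O8 and the carbonyl oxygen. The other is the alkene `[CH2:3]=[C:2](C1OCCO1)C(F)(F)F`, with C3 as its methylene end and C2 bearing the trifluoromethyl group and the dioxolane ring. C3-C5 breaks, and C2-O8 breaks. O8-C5 rises to a double bond, and C3-C2 rises to a double bond. Those two double bonds are what is new on the product side; no link appears between atoms that were unconnected in the reactant. In the alkene, C2 is no longer a stereocentre.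

By reaction energy is meant the difference between the separate, relaxed molecules of the two sides; the energies are electronic, in the gas phase; the two levels differ in how the energy is computed, not in the structures: the geometries are those of B3LYP-D3(BJ)/def2-SVP. From B3LYP/def2-SVP to B3LYP-D3(BJ)/def2-SVP this step's reaction energy goes from -11.5 kcal/mol to -7.2 kcal/mol; that is a shift of +4.3 kcal/mol. In this class, with 172 steps counted, the median shift is +4.2 kcal/mol, with eight of ten between +3.4 kcal/mol and +4.8 kcal/mol; this step is among those counted and lies inside that span. For a further step of this class, the reaction energy at B3LYP-D3(BJ)/def2-SVP is estimated as the one at B3LYP/def2-SVP plus 4.2 kcal/mol, usually to within 0.8 kcal/mol, as far as that span reaches from the median; it is the shift's spread that the margin measures: how near either level comes to the true value is another matter. On this step: -11.5 kcal/mol plus 4.2 kcal/mol gives -7.3 kcal/mol, against -7.2 kcal/mol at B3LYP-D3(BJ)/def2-SVP; the difference, 0.1 kcal/mol, is inside the margin.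

How often such an estimate holds was counted on some computed cases of the class; for further cases it may hold less often.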